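How do the chair path and the boat path of `C=COCC(=C)Oc1ccccc1` compare?

Let us start with the drawing. In `c1ccc(O[C:6]([CH2:5][O:2][CH:1]=[CH2:4])=[CH2:3])cc1` the oxygen O2 carries a vinyl group, C1 and C4, on one side and the methylene C5 on the other. C5 is joined to C6, and C6 bears the phenoxy group and the terminal methylene C3. The phenoxy group stands on C6, a reacting atom, and the chain ends C3 and C4 are both methylene groups.

Now the change itself. C4-C3 forms, O2-C5 breaks, C1-O2 rises to a double bond, C5-C6 rises to a double bond, C4-C1 drops to a single bond and C6-C3 drops to a single bond. The result is `C=C(CCC=O)Oc1ccccc1`.

Where is the fork, then? Both paths change exactly these bonds, and they go by different names. In each, the reacting atoms form a ring of six atoms at the transition state: a chair on one path and a boat on the other.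

Before any number, consider what a forecaster reasoned from the structures alone. The forecaster pictured the partial bonds of a chair as staggered. It expected the two flanking pi fragments of a boat to lie nearly eclipsed, and it expected them to interact in an antibonding sense. The phenoxy group should lower both barriers similarly, and it should leave the preference of the open chain untouched. The forecaster expected that the chair path would have the lower barrier, by a margin typical of an unconstrained open chain.

First the convention: the level is ωB97M-V/def2-TZVP//B3LYP-D3(BJ)/def2-SVP in the gas phase and the energies are given in electronic energy, unless something else is named; a barrier is counted from the reactant at its lowest located minimum. On the two barriers, the blind forecast that the chair path would have the lower barrier holds: the barrier in electronic energy above the reactant at its lowest located minimum at ωB97M-V/def2-TZVP//B3LYP-D3(BJ)/def2-SVP in the gas phase on the boat path, 38.3 kcal/mol, is higher than that on the chair path, 35.7 kcal/mol. The blind forecast of 5.0 kcal/mol for the gap by which the chair path would lie below the other, both barriers taken in electronic energy above the reactant at its lowest located minimum at ωB97M-V/def2-TZVP//B3LYP-D3(BJ)/def2-SVP in the gas phase, came out 2.4 kcal/mol too large.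

Put as one gap, the barrier in electronic energy above the reactant at its lowest located minimum at ωB97M-V/def2-TZVP//B3LYP-D3(BJ)/def2-SVP in the gas phase of the chair path lies 2.6 kcal/mol below that of the boat path. The chair path is favoured over the boat path, of the paths computed.

What about the far end of each path? Both paths arrive at the same product. The reaction energy in electronic energy between the separate, relaxed molecules of the two sides at ωB97M-V/def2-TZVP//B3LYP-D3(BJ)/def2-SVP in the gas phase on the boat path, -19.0 kcal/mol, and that on the chair path, -19.0 kcal/mol, are about the same.

What, then, can we say about the bonds at the two transition states? One more convention is needed here: by bond order is meant the Wiberg bond order in the IAO basis, at B3LYP-D3(BJ)/def2-SVP. For the place of the saddle point along the reaction, the transition state is central in both paths. Next, take the forming bond and the breaking bond of each shape. At the chair transition state, C4-C3 is less advanced than O2-C5, and at the boat transition state, C4-C3 is less advanced than O2-C5. For the shares of change in these bonds, the two paths are about the same in the mean share of their change in bond order that the two forming and breaking bonds have made, the share of its change in bond order that C4-C3 has made, the share of its change in bond order that O2-C5 has made and the synchronicity, all at the transition state.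

Finally, compare the barriers that come from the geometry calculation itself. The barrier in electronic energy above the reactant at its lowest located minimum at B3LYP-D3(BJ)/def2-SVP in the gas phase on the chair path, 29.0 kcal/mol, is lower than that on the boat path, 32.7 kcal/mol.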